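Which bonds have to be made and broken in this step, `C[B-:2](C)([CH2:3][CH:7]=[CH2:9])[NH+:5]=[CH2:4]>>C[B:2](C)[NH:5][CH2:4][CH2:9][CH:7]=[CH2:3]`?

As drawn, from left to right, this step is a transfer of the allyl group from boron to the imine carbon within the adduct of an allylborane with an imine, over a ring of six, giving an aminoborane. C9-C4 is the bond to make and C3-B2 the bond to break. On the left stands one molecule with two formal charges. B2 is negative and carries two methyl groups, the allyl chain through C3, and N5. N5 is positive, bears one hydrogen and is double-bonded to C4, a methylene carbon. The allyl chain runs from the methylene carbon C3 through C7, which bears one hydrogen, to the terminal methylene carbon C9, with its double bond between C7 and C9. On the right stands one neutral molecule. B2 carries three groups: the two methyl groups and N5. N5 bears one hydrogen and a chain of four carbons, in the order C4, C9, C7, C3, ending in a terminal methylene. N5-C4 drops to a single bond, C9-C7 drops to a single bond, and C7-C3 rises to a double bond.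

Reaction energies are differences between the reactant and the product, each at its lowest located minimum; the two levels differ in how the energy is computed, not in the structures: the geometries are those of B3LYP-D3(BJ)/def2-SVP; electronic energies in the gas phase are used throughout. From B3LYP-D3(BJ)/def2-SVP to B3LYP-D3(BJ)/def2-TZVP this step's reaction energy goes from -32.0 kcal/mol to -31.1 kcal/mol: a shift of +0.9 kcal/mol. Within the class, over 42 counted steps, the same change of level shifts the reaction energy by +0.8 kcal/mol in the median, by +0.1 kcal/mol to +1.2 kcal/mol in eight of ten; among those counted, this step lies inside that span. Given a further step of the class, its reaction energy at B3LYP-D3(BJ)/def2-SVP plus 0.8 kcal/mol stands for the one at B3LYP-D3(BJ)/def2-TZVP, give or take 0.7 kcal/mol, as far as that span reaches from the median; that margin is on the change of level alone. For this step the rule yields -32.0 kcal/mol plus 0.8 kcal/mol, that is -31.2 kcal/mol, where B3LYP-D3(BJ)/def2-TZVP gives -31.1 kcal/mol, a gap of 0.1 kcal/mol, inside the margin.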